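Which bonds change when this nitrile sulfide meets this alkyne, and how high is the barrier of the step?

Good question; take the drawing one atom at a time, with an eye on the groups at the reacting atoms: `Clc1ccc([C:9]#[N+:4][S-:6])cc1.c1coc([C:3]#[CH:7])c1>>Clc1ccc(-[c:9]2[n:4][s:6][c:3](-c3ccco3)[cH:7]2)cc1`.

As drawn, from left to right, this step is a 1,3-dipolar cycloaddition of a nitrile sulfide to an alkyne.

Start on the nitrile sulfide. Its carbon C9 carries a benzene ring with a chlorine para to C9, and C9 is triple-bonded to N4. N4 carries a formal positive charge, and S6, the end atom of the chain, carries a formal negative charge.

Now look at the alkyne. Its carbon C3 carries a furan ring, joined through the ring carbon next to the oxygen, and its other carbon, C7, carries one hydrogen.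

Two bonds form. C9-C7 joins the aryl-bearing carbon of the nitrile sulfide to the hydrogen-bearing end of the alkyne, and S6-C3 joins the sulfur to the furan-bearing end of the alkyne. C9-N4 and C7-C3, drawn as triple bonds on the left, stand as ring bonds on the right. The formal charges on N4 and S6 are absent from the drawn product.

The product is an isothiazole, a five-membered ring with nitrogen and sulfur bonded to each other. The chlorophenyl group stands on the ring carbon bonded to nitrogen, and the furan ring stands on the ring carbon bonded to sulfur.

All barriers rest on electronic energies from B3LYP-D3(BJ)/def2-SVP; as its zero a barrier has the separated molecules; a solvent model enters by single points alone, on the geometries optimised in the gas phase.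

This step's barrier is 6.1 kcal/mol in the gas phase and 7.4 kcal/mol in a conductor-like polarizable continuum model of toluene, and the shift is +1.3 kcal/mol.

Among the steps counted for the class, 413 in all, the shifts centre on a median of +1.3 kcal/mol, with eight of ten inside +1.0 kcal/mol to +2.0 kcal/mol; this step is one of the counted; it lies within that span.

As for a further step of this class, its barrier in the gas phase plus 1.3 kcal/mol stands for the one in the conductor-like model of toluene, in most cases within 0.7 kcal/mol, the farthest that the span runs from its median; the margin is on the shift alone, not on how true the continuum model is; the margin of this class is larger than half of its median shift (0.7 kcal/mol against 1.3 kcal/mol): in eight of ten counted steps the barrier shifts the same way, by +1.0 kcal/mol at one end and +2.0 kcal/mol at the other.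

For the step at hand, 6.1 kcal/mol plus 1.3 kcal/mol gives 7.4 kcal/mol, the very value computed in the conductor-like model of toluene, to the tenth; with nothing added the gap would be 1.3 kcal/mol.

How often such an estimate holds was counted on some computed cases of the class; for further cases it may hold less often.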